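`FC(F)(F)O[c:2]1nc[cH:1][n:6][n:5]1.Brc1ccc(C[C:9]#[CH:7])cc1`

Let us begin with what has to happen to the bonds: C2-C9 and C1-C7 have to form, and C2-N5 and N6-C1 have to break. We write the step on the board as drawn: `FC(F)(F)O[c:2]1nc[cH:1][n:6][n:5]1.Brc1ccc(C[C:9]#[CH:7])cc1>>FC(F)(F)O[c:2]1nc[cH:1][cH:7][c:9]1Cc1ccc(Br)cc1.[N:6]#[N:5]`. On the left stands `FC(F)(F)O[c:2]1nc[cH:1][n:6][n:5]1`, and its ring has six atoms, three of them nitrogen. C2 carries the trifluoromethoxy group and is bonded to N5. C1 carries a hydrogen and is bonded to N6, and N5 and N6 are bonded to each other. Beside it stands `[CH:7]#[C:9]Cc1ccc(Br)cc1`, whose triple bond joins C9 and C7. C7 carries the terminal hydrogen, and C9 carries the methylene group that links it to the bromophenyl ring. On the right stands `FC(F)(F)O[c:2]1nc[cH:1][cH:7][c:9]1Cc1ccc(Br)cc1`, whose ring has six atoms, one of them nitrogen. C9 and C7 are members of that ring, with C2 bonded to C9 and C1 bonded to C7, and N5 and N6 leave as `N#N`.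

The step drawn here, read from left to right, is a Diels-Alder reaction of a triazine or pyridazine with an alkyne in which dinitrogen leaves in the same kinetic step. From the saddle point the path followed at this level leads down to the aromatic ring and dinitrogen and passes the bicyclic adduct's geometry without stopping at a minimum.

We want to walk this path from the reactant end to the product end, so we agree on our terms. For all that comes, the level is B3LYP-D3(BJ)/def2-SVP in the gas phase, the energies are given in electronic energy and a barrier is counted from the complex of the two partners, unless something else is named. Throughout, bond orders are Wiberg bond orders in the IAO basis.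

Let us put a finger on the two pairs of atoms that have to meet, and on the two ring bonds that have to go. For C2-C9, C1-C7, C2-N5 and N6-C1, the point at 1% of the stretch of the path in which the bonds change has an electronic energy at B3LYP-D3(BJ)/def2-SVP in the gas phase of 19.2 kcal/mol above the complex of the two partners, with 2.55 Å for C2-C9 (bond order 0.08), 2.36 Å for C1-C7 (0.12), 1.34 Å for C2-N5 (1.36), 1.35 Å for N6-C1 (1.41).

Now we turn to the saddle point. Where does the transition state lie? The transition state lies at 17% of the stretch of the path in which the bonds change. How high is the climb to it? The calculation finds a barrier that comes to 27.1 kcal/mol in electronic energy above the complex of the two partners at B3LYP-D3(BJ)/def2-SVP in the gas phase. Beside it stands a barrier that comes to 29.5 kcal/mol in electronic energy above the complex of the two partners at ωB97M-V/def2-TZVP//B3LYP-D3(BJ)/def2-SVP in the gas phase.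

How far have the bond changes come at that saddle point? Judged by how far the bond changes have come at the transition state, 20% on average (under 40% early, over 60% late), the transition state is early; the per cent of the stretch says where it lies on the way, which is another measure. And between C1-C7 and C2-N5, which has come further there? At the transition state, C1-C7 is further along than C2-N5.

Do the four bonds change together or one after the other? Along the path C2-C9 changes before C2-N5, and along the path N6-C1 lags behind C1-C7. For the two ring bonds, along the path N6-C1 and C2-N5 change together. The path runs in two stages through a single transition state, with no minimum between them.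

We go on down the path and look again at C2-C9, C1-C7, C2-N5 and N6-C1. On the board we note that the point at 50% of the stretch of the path in which the bonds change has an electronic energy at B3LYP-D3(BJ)/def2-SVP in the gas phase of 15.5 kcal/mol below the complex of the two partners, with 1.64 Å for C2-C9 (bond order 0.90), 1.55 Å for C1-C7 (0.98), 1.52 Å for C2-N5 (0.89), 1.53 Å for N6-C1 (0.90).

From the point at 50% of that stretch the energy has 80.9 kcal/mol yet to fall to the minimum at the product end of the path. For the step as a whole, the calculation arrives at a -96.4 kcal/mol reaction energy in electronic energy between the minima at the two ends of the path at B3LYP-D3(BJ)/def2-SVP in the gas phase.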